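Student: Which atoms join in this step, what does each of them carry, and how high is its barrier?

Tutor: Let us begin with the groups on the reacting atoms, reading them off the drawing: `FC(F)(F)[C:2]#[N+:4][O-:9].COC(=O)[C:3]#[C:5]C(F)(F)F>>COC(=O)[c:3]1[c:2](C(F)(F)F)[n:4][o:9][c:5]1C(F)(F)F`.

The step drawn here, read from left to right, is a 1,3-dipolar cycloaddition of a nitrile oxide to an alkyne.

Take the left-hand molecule. Its chain of reacting atoms runs C2, N4, O9. C2 carries a trifluoromethyl group and is joined to N4 by a triple bond. N4 bears a formal plus charge, and O9, the end of the chain, bears a formal minus charge.

Now the alkyne. Neither C3 nor C5 carries a hydrogen. C3 carries the methyl ester group, attached through its carbonyl carbon, and C5 carries a trifluoromethyl group. Each of the three reacting carbons therefore has a substituent, and each of the two molecules brings one trifluoromethyl group.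

Next, look at which ends meet. C2-C3 forms, linking the carbon of the nitrile oxide to the ester-bearing carbon of the alkyne. O9-C5 forms, linking the oxygen to the alkyne carbon with the trifluoromethyl group. Those are the two new bonds. C3-C5, a triple bond in the alkyne, drops to a double bond in the alternating drawing of the product ring, and C2-N4 drops from triple to double in that same drawing. N4-O9 is drawn as a single bond on both sides of the arrow.

The product is a neutral isoxazole, a new five-membered ring. Trifluoromethyl groups stand on C2 and C5, with the ester on C3 between them, and N4 and O9 carry no substituent.

At the saddle point, the reacting atoms form a ring of five atoms.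

Barriers from the separated molecules, in electronic energy, in the gas phase, on geometries optimised at B3LYP-D3(BJ)/def2-SVP.

From M06-2X/def2-TZVP to ωB97M-V/def2-TZVP this step's barrier goes from 13.0 kcal/mol to 10.2 kcal/mol: by -2.8 kcal/mol.

The 111 steps of its class computed alike show -2.9 kcal/mol in the median for that change, eight of ten between -3.8 kcal/mol and -1.5 kcal/mol: this step lies inside that span.

The barrier at M06-2X/def2-TZVP with the class's median added came within 1.4 kcal/mol of the barrier at ωB97M-V/def2-TZVP in eight of ten or more of these steps: allow for as much on a next step of the class.

For this step the sum is 10.1 kcal/mol and the barrier at ωB97M-V/def2-TZVP 10.2 kcal/mol: 0.1 kcal/mol apart, within the allowance; taken as it is, the barrier at M06-2X/def2-TZVP misses that at ωB97M-V/def2-TZVP by 2.8 kcal/mol; this step is itself among the 111 steps counted.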